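In the reactant, drawn with its labels as `c1(cc(c(OC[CH:1]=[CH2:4])[c:9]c1[C@H]1C=CCCC1)[C@H]1CCCC=C1)O`, C9 is the ring carbon that carries no substituent and bears the radical. One neighbour of C9 holds the allyloxy group, whose internal alkene carbon is C1 and whose methylene end is C4. The other neighbour holds a cyclohexenyl group. Further round the ring stand a hydroxyl group and the second cyclohexenyl group. The product is drawn as `C1[C@H](CCCC=1)c1cc(c([c:9]2[C@H:1](COc12)[CH2:4])[C@H]1C=CCCC1)O`. Between the two drawings C1-C9 forms and C4-C1 becomes a single bond. A new ring closes through the oxygen, and the radical sits on the methylene carbon C4. The drawing shows an attack of an aryl radical on an allyl group that closes a five-membered ring.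

From the structures, the forecaster reasoned that a radical lying in the ring plane would be a very reactive, high-energy centre. The forecaster argued that a strong new bond gained at the cost of an alkene pi bond would make the step strongly exothermic. Such a step should have an early transition state with a long forming bond. The forecaster thought the short tether would compress that bond slightly compared with an intermolecular addition. It reasoned that the tether would also keep the barrier from vanishing. The neighbouring cyclohexenyl group should hinder the approach only slightly. Freezing a few rotors would add to the barrier in free energy.

The calculation speaks to the lengths. The optimised reactant has C4-C1 of length 1.32 Å at the reactant end of the path. The saddle point shows C1-C9 at 2.31 Å in the transition structure, with C4-C1 measuring 1.34 Å in the transition state. Concerning the forming bond, the forecast of 2.30 Å for C1-C9 ended up 0.01 Å too short. The optimised product has C1-C9 at 1.53 Å at the path's product end and C4-C1 measuring 1.49 Å at the path's end.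

What remains is the height of the step. Both energies and geometries are those of the neural network potential OrbMol v2. The scale is gas-phase free energy (Grimme's treatment of low modes, 1 atm and 298 K), from the path's first minimum. This step carries a barrier of 4.2 kcal/mol. The blind forecast of 6.0 kcal/mol for the barrier turned out 1.8 kcal/mol too high. Its energy balance comes as a -30.2 kcal/mol reaction energy from the first minimum to the last. The path began from a single initial conformer. The potential was trained to match ωB97M-V/def2-TZVPD.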